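Reading the groups off the drawing of `[H]/N=[C:7](\C)[CH2:3][NH:9][NH2:6]>>[NH:9]=[CH2:3].[H]/N=[C:7](\C)[NH2:6]`: C7 is an imine carbon that bears a methyl group and the imine nitrogen with its hydrogen, and its third neighbour is C3, a methylene carbon. C3 is bonded to N9, which bears one hydrogen, and N9 is bonded to N6, an amino nitrogen with two hydrogens at the end of the chain. In this step a carbon-nitrogen bond forms, a carbon-carbon bond breaks, a nitrogen-nitrogen bond breaks and a carbon-nitrogen single bond becomes a double bond; the steps of its class, steps that start from one molecule, taken from a public data set and computed anew, all share this pattern of bonds between the same elements. In the steps of one class the same bonds change and the same ones share an atom; the members have at most 9 non-hydrogen atoms.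

Note for later: the reactant is open-chain, with no ring as drawn, and the step splits this one molecule into two. Four atoms react, and each bond among them changes. N9-N6 breaks and C7-N6 forms: N6 with its two hydrogens passes from N9 to C7. C3-C7 breaks, and that cuts the carbon chain. C3-N9 rises to a double bond. At the saddle point C3, C7, N6 and N9 form a ring of four atoms. The new molecules are `[NH:9]=[CH2:3]`, methanimine, with C3 now a methylene end doubly bonded to N9, and `[H]/N=[C:7](\C)[NH2:6]`, acetamidine, where C7 now bears the amino nitrogen N6 in place of C3.

The geometries come from B3LYP-D3(BJ)/def2-SVP; the barriers, electronic energies in the gas phase, count from the minimum at the reactant end of the path. +2.7 kcal/mol: by so much this step's barrier moves from B3LYP-D3(BJ)/def2-SVP, 70.3 kcal/mol, to ωB97M-V/def2-TZVP, 73.0 kcal/mol. Eight of ten of the 57 steps of its class computed alike show a move between +2.3 kcal/mol and +7.6 kcal/mol, with a median of +5.7 kcal/mol: this step lies inside that span. The barrier at B3LYP-D3(BJ)/def2-SVP with the class's median added came within 3.4 kcal/mol of the barrier at ωB97M-V/def2-TZVP in eight of ten or more of these steps: allow for as much on a next step of the class. Taken as it is, this step's barrier at B3LYP-D3(BJ)/def2-SVP misses the one at ωB97M-V/def2-TZVP by 2.7 kcal/mol; with the median added it reads 76.0 kcal/mol and misses by 3.0 kcal/mol: within the allowance; here the barrier at B3LYP-D3(BJ)/def2-SVP taken as it is lies nearer than the sum. The 57 steps counted include this step.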